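As drawn, the five-membered ring of `Cl[c:1]1[cH:4][cH:8][cH:2]o1` carries a chlorine atom on C1, next to the ring oxygen, while C2 on the other side of the oxygen bears only a hydrogen atom. In the alkene `[CH2:3]=[C:6](Br)C(=O)OC`, C6 bears both a bromine atom and the methyl ester group, and C3 is an unsubstituted methylene end. In the product `COC(=O)[C@:6]1(Br)[CH2:3][C@H:2]2[CH:8]=[CH:4][C@:1]1(Cl)O2` the ring oxygen has become a bridge between C1 and C2. C1-C6 forms, and C2-C3 forms in the same step. C4-C8 rises to a double bond, whereas C1-C4, C8-C2 and C6-C3 each drop to a single bond. The reacting atoms make up a ring of six atoms at the transition state, whose shape is exo, with the ester s-cis.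

The forecaster reasoned that the ring stabilisation of the chlorinated partner must be given up on the way to the saddle point. It thought that joining two carbons that each carry a halogen would add somewhat to the cost. The chlorine on C1 was expected to help only slightly. For the reaction energy, the forecaster argued that the two new sigma bonds would be offset in part by the stabilisation that is surrendered, so that the product should lie only moderately below the separated molecules.

Before any energy is quoted its convention has to be fixed: the level is ωB97M-V/def2-TZVP//B3LYP-D3(BJ)/def2-SVP in the gas phase and the energies are given in electronic energy, unless something else is named; a barrier is counted from the separated molecules. For this saddle point the calculation gives a barrier of 17.8 kcal/mol in electronic energy above the separated molecules at ωB97M-V/def2-TZVP//B3LYP-D3(BJ)/def2-SVP in the gas phase. On the height of the climb, the blind forecast of 19.5 kcal/mol for the barrier in electronic energy above the separated molecules at ωB97M-V/def2-TZVP//B3LYP-D3(BJ)/def2-SVP in the gas phase came out 1.7 kcal/mol too high, which counts as a hit. The product side is described by a reaction energy in electronic energy between the separate, relaxed molecules of the two sides at ωB97M-V/def2-TZVP//B3LYP-D3(BJ)/def2-SVP in the gas phase that comes to -14.8 kcal/mol. The blind forecast of -13.0 kcal/mol for the reaction energy in electronic energy between the separate, relaxed molecules of the two sides at ωB97M-V/def2-TZVP//B3LYP-D3(BJ)/def2-SVP in the gas phase came out 1.8 kcal/mol too high, which counts as a hit.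

The same saddle point can be referred to another starting point. The two partners form a complex on the way in, and the computed value is then a barrier of 23.8 kcal/mol in electronic energy above the complex of the two partners at ωB97M-V/def2-TZVP//B3LYP-D3(BJ)/def2-SVP in the gas phase. With the geometry's own method, counted from the complex of the two partners the barrier in electronic energy at B3LYP-D3(BJ)/def2-SVP in the gas phase is 8.9 kcal/mol higher than counted from the separated molecules. One caution: in a basis of this size each partner borrows the other's basis functions once the two are close, which lowers the complex and the transition state by a few kcal/mol against the separated molecules (basis-set superposition).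

The next variable is the method applied to the unchanged geometries: the barrier in electronic energy above the separated molecules in the gas phase, always with the saddle point and the minima on both sides as optimised at B3LYP-D3(BJ)/def2-SVP, comes to 12.1 kcal/mol at B3LYP-D3(BJ)/def2-SVP, 16.2 kcal/mol at B3LYP-D3(BJ)/def2-TZVP, 9.2 kcal/mol at PBE0-D3(BJ)/def2-SVP, 16.4 kcal/mol at ωB97X-D/def2-SVP and 17.8 kcal/mol at ωB97M-V/def2-TZVP. Expressed as shifts against the starting method, in electronic energy in the gas phase, the change from B3LYP-D3(BJ)/def2-SVP to B3LYP-D3(BJ)/def2-TZVP//B3LYP-D3(BJ)/def2-SVP raises the barrier, counted from the separated molecules, by 4.2 kcal/mol, and in electronic energy in the gas phase, the change from B3LYP-D3(BJ)/def2-SVP to ωB97X-D/def2-SVP//B3LYP-D3(BJ)/def2-SVP raises the barrier, counted from the separated molecules, by 4.4 kcal/mol. For the remaining functional, in electronic energy in the gas phase, the change from B3LYP-D3(BJ)/def2-SVP to PBE0-D3(BJ)/def2-SVP//B3LYP-D3(BJ)/def2-SVP lowers the barrier, counted from the separated molecules, by 2.9 kcal/mol.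

The medium comes last. For toluene, going from the gas phase to a conductor-like polarizable continuum model of toluene at B3LYP-D3(BJ)/def2-SVP, in electronic energy, moves the barrier, counted from the separated molecules, by 0.9 kcal/mol, which counts as about the same, and going from the gas phase to the SMD (solvation model based on density) continuum model of toluene at B3LYP-D3(BJ)/def2-SVP, in electronic energy, moves the barrier, counted from the separated molecules, by 0.8 kcal/mol, which counts as about the same. For acetonitrile, going from the gas phase to a conductor-like polarizable continuum model of acetonitrile at B3LYP-D3(BJ)/def2-SVP, in electronic energy, lowers the barrier, counted from the separated molecules, by 1.8 kcal/mol, and going from the gas phase to the SMD (solvation model based on density) continuum model of acetonitrile at B3LYP-D3(BJ)/def2-SVP, in electronic energy, lowers the barrier, counted from the separated molecules, by 2.2 kcal/mol.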